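The bonds to be made and broken are read from the labelled reaction `C/[CH:6]=[C:8](N)\[C:3](C)=[C:5](/C)N>>C[CH:6]1[C:8](N)=[C:3](C)[C:5]1(C)N`. C5-C6 forms, and it is the one new bond: it joins the two ends of the four-carbon chain C6, C8, C3, C5. C8-C6 drops to a single bond, C3-C5 drops to a single bond, and C8-C3 rises to a double bond. No bond breaks outright, and the four carbons stay linked along the chain throughout. In the product they make up a four-membered ring. C8 keeps its amino group and C3 its methyl group, and these two carbons now share the double bond of the ring. C5 bears a methyl group and an amino group, C6 a methyl group and a hydrogen, and each of these two carbons now carries four single bonds.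

At the saddle point of this step, the reacting atoms form a ring of four atoms. The saddle point and the minima on both sides were optimised at B3LYP-D3(BJ)/def2-SVP, and every other level here is a single point on those geometries. How high is the barrier to this ring closure at the geometry's own level? What do the single points give for the same saddle point, and for the two minima?

The level is B3LYP-D3(BJ)/def2-SVP in the gas phase and the energies are given in electronic energy, unless something else is named; a barrier is counted from the minimum at the reactant end of the path. The ring closure has a barrier in electronic energy above the minimum at the reactant end of the path at B3LYP-D3(BJ)/def2-SVP in the gas phase that comes to 34.5 kcal/mol. The first single point yields a barrier in electronic energy above the minimum at the reactant end of the path at B3LYP/def2-SVP//B3LYP-D3(BJ)/def2-SVP in the gas phase that comes to 34.8 kcal/mol. The second brings a barrier in electronic energy above the minimum at the reactant end of the path at M06-2X/def2-TZVP//B3LYP-D3(BJ)/def2-SVP in the gas phase that comes to 38.8 kcal/mol. The third gives a barrier in electronic energy above the minimum at the reactant end of the path at ωB97M-V/def2-TZVP//B3LYP-D3(BJ)/def2-SVP in the gas phase that comes to 37.4 kcal/mol.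

Now the two ends of the path. The step from the open chain to the four-membered ring has a reaction energy in electronic energy between the minima at the two ends of the path at B3LYP-D3(BJ)/def2-SVP in the gas phase that comes to 6.8 kcal/mol. The first single point yields a reaction energy in electronic energy between the minima at the two ends of the path at B3LYP/def2-SVP//B3LYP-D3(BJ)/def2-SVP in the gas phase that comes to 6.2 kcal/mol. The second brings a reaction energy in electronic energy between the minima at the two ends of the path at M06-2X/def2-TZVP//B3LYP-D3(BJ)/def2-SVP in the gas phase that comes to 6.6 kcal/mol. The third gives a reaction energy in electronic energy between the minima at the two ends of the path at ωB97M-V/def2-TZVP//B3LYP-D3(BJ)/def2-SVP in the gas phase that comes to 4.5 kcal/mol.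

How far does each single-point barrier stand from the barrier at the geometry's own level? For the first single point, going from B3LYP-D3(BJ)/def2-SVP to B3LYP/def2-SVP//B3LYP-D3(BJ)/def2-SVP, in electronic energy in the gas phase, moves the barrier, counted from the minimum at the reactant end of the path, by 0.3 kcal/mol, which counts as about the same. For the second, going from B3LYP-D3(BJ)/def2-SVP to M06-2X/def2-TZVP//B3LYP-D3(BJ)/def2-SVP, in electronic energy in the gas phase, raises the barrier, counted from the minimum at the reactant end of the path, by 4.3 kcal/mol. For the third, going from B3LYP-D3(BJ)/def2-SVP to ωB97M-V/def2-TZVP//B3LYP-D3(BJ)/def2-SVP, in electronic energy in the gas phase, raises the barrier, counted from the minimum at the reactant end of the path, by 2.9 kcal/mol.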